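The step as drawn is `Fc1ccc([N:1]=[N+:8]=[N-:5])cc1.C/[CH:3]=[CH:6]/OC(F)(F)F>>C[C@@H:3]1[N:1](c2ccc(F)cc2)[N:8]=[N:5][C@H:6]1OC(F)(F)F`. On the left, N1 is the azide nitrogen that carries the phenyl ring, and that ring bears fluorine para to it. N8 stands in the middle of the azide chain with a formal positive charge, and N5 is the end of the chain with a formal negative charge. In the alkene, C3 carries a methyl group and C6 carries the oxygen of a trifluoromethoxy group, so each alkene carbon bears one substituent and one hydrogen.

What has to change to reach the right-hand side? N1 is bonded to C3 there and N5 to C6, so two bonds form: N1-C3 and N5-C6. C3-C6 and N1-N8 each drop to a single bond. The product holds a five-membered ring. In that ring, the fluorophenyl group stays on N1, the methyl group on C3 and the trifluoromethoxy group on C6.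

The step drawn here, read from left to right, is a 1,3-dipolar cycloaddition of an azide to an alkene.

How high is the saddle point between these two ends, and how many numbers can stand for that height? Both questions stay open until a convention is fixed. Unless the sentence names something else, read every energy as electronic energy at ωB97M-V/def2-TZVP on geometries from B3LYP-D3(BJ)/def2-SVP in the gas phase and every barrier as measured from the separated molecules. On that footing, the calculation finds a barrier of 23.4 kcal/mol above the separated molecules, in electronic energy at ωB97M-V/def2-TZVP//B3LYP-D3(BJ)/def2-SVP in the gas phase.

What becomes of that number when the method changes and the structures stay? On the geometries optimised at B3LYP-D3(BJ)/def2-SVP, the saddle point's and those of the minima on both sides, the barrier in electronic energy above the separated molecules in the gas phase comes to 16.6 kcal/mol at B3LYP-D3(BJ)/def2-SVP, 14.6 kcal/mol at B3LYP-D3(BJ)/6-31G(d), 26.0 kcal/mol at M06-2X/def2-TZVP, 20.8 kcal/mol at PBE0-D3(BJ)/def2-TZVP and 23.4 kcal/mol at ωB97M-V/def2-TZVP.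

Which way, and how far, does each level move the barrier against the level that produced the geometries? In electronic energy in the gas phase, the change from B3LYP-D3(BJ)/def2-SVP to B3LYP-D3(BJ)/6-31G(d)//B3LYP-D3(BJ)/def2-SVP lowers the barrier, counted from the separated molecules, by 2.0 kcal/mol. Turning to the next level, in electronic energy in the gas phase, the change from B3LYP-D3(BJ)/def2-SVP to M06-2X/def2-TZVP//B3LYP-D3(BJ)/def2-SVP raises the barrier, counted from the separated molecules, by 9.4 kcal/mol. For the third, in electronic energy in the gas phase, the change from B3LYP-D3(BJ)/def2-SVP to PBE0-D3(BJ)/def2-TZVP//B3LYP-D3(BJ)/def2-SVP raises the barrier, counted from the separated molecules, by 4.2 kcal/mol.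

What does a surrounding continuum do to the same saddle point? The barrier, counted from the separated molecules, moves by 0.4 kcal/mol on the way from the gas phase into a conductor-like polarizable continuum model of acetonitrile, at B3LYP-D3(BJ)/def2-SVP, in electronic energy: the two values count as about the same. In the second model of that solvent, the barrier, counted from the separated molecules, falls by 1.1 kcal/mol on the way from the gas phase into the SMD (solvation model based on density) continuum model of acetonitrile, at B3LYP-D3(BJ)/def2-SVP, in electronic energy. Then comes the other solvent, where the barrier, counted from the separated molecules, moves by 0.3 kcal/mol on the way from the gas phase into a conductor-like polarizable continuum model of toluene, at B3LYP-D3(BJ)/def2-SVP, in electronic energy: the two values count as about the same. And in the second model of that solvent, the barrier, counted from the separated molecules, moves by 0.9 kcal/mol on the way from the gas phase into the SMD (solvation model based on density) continuum model of toluene, at B3LYP-D3(BJ)/def2-SVP, in electronic energy: the two values count as about the same.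

Where does the step lead once the ring has closed? The step has a reaction energy of -20.8 kcal/mol between the minima at the two ends of the path, in electronic energy at B3LYP-D3(BJ)/def2-SVP in the gas phase. The step also has a reaction energy of -24.9 kcal/mol between the minima at the two ends of the path, in electronic energy at ωB97M-V/def2-TZVP//B3LYP-D3(BJ)/def2-SVP in the gas phase.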